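In `FC(F)(F)[C:4]1=[C:7](c2ccc(Br)cc2)[C@H:5]2CC[C@@H:6]1[C:8]2=[O:1]>>[O+:1]#[C-:8].FC(F)(F)[C:4]1=[CH:6]CC[CH:5]=[C:7]1c1ccc(Br)cc1`, what becomes of the bonds C5-C8 and C6-C8, and what barrier does the step carry? As drawn, from left to right, this step is a cheletropic loss of carbon monoxide from a cyclic ketone to a diene. C5-C8 and C6-C8 have to break, and no bond between atoms that were apart in the reactant has to form.

The reactant is a bicyclic ketone. Its carbonyl carbon C8 carries O1 and is bonded to C5 and C6, so it is a one-atom link across a six-membered ring made of C4, C7, C5, C6 and two methylene groups. C5 and C6 are stereocentres, each with one hydrogen, and the two methylene groups join them as a two-carbon chain. C4 and C7 share a double bond. C4 bears the trifluoromethyl group and is bonded to C6; C7 bears the para-bromophenyl group and is bonded to C5.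

Once C5-C8 and C6-C8 are broken, C8 and O1 make up carbon monoxide. C8-O1, drawn as a double bond in the ketone, is drawn there as a triple bond, with a formal negative charge on C8 and a formal positive charge on O1. In the carbon frame, three bonds change order in the same step: C5-C7 rises to a double bond, C4-C6 rises to a double bond, and C7-C4 drops to a single bond. What is new in the six-membered ring is a conjugated pair of double bonds, with C5 and C6 now alkene carbons that each bear one hydrogen. The trifluoromethyl group stays on C4 and the para-bromophenyl group on C7.

Gas phase, electronic energies, barriers from the reactant at its lowest located minimum; the geometries come from B3LYP-D3(BJ)/def2-SVP. The barrier of this step: 35.4 kcal/mol at M06-2X/def2-TZVP; 37.8 kcal/mol at ωB97M-V/def2-TZVP; the move, +2.4 kcal/mol. For that change the class's median is +2.4 kcal/mol over 378 steps computed alike; eight of ten lie between +2.0 kcal/mol and +2.7 kcal/mol; this step lies inside that span. What to allow for on a next step of this class computed alike: 0.4 kcal/mol around the barrier at M06-2X/def2-TZVP with the class's median added, as in eight of ten or more of these steps. On this step itself 35.4 kcal/mol with the median added gives 37.8 kcal/mol, 0.0 kcal/mol from the 37.8 kcal/mol at ωB97M-V/def2-TZVP: within that allowance.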